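Which bonds change in `C[O:1][C:6][CH2:2]c1ccco1>>C[O:1]/[CH:6]=[CH:2]/c1ccco1`, and what margin do I keep on a further step like it?

Take the groups first. C6 carries a methoxy group through O1 and has C2 as its one carbon neighbour, and C2 carries H2, a second hydrogen and a furan ring, joined at the ring carbon next to the ring oxygen. The step drawn here, read from left to right, is a 1,2-shift of hydrogen in a singlet carbene.

On the left stands `C[O:1][C:6][CH2:2]c1ccco1`, a carbene: C6 has two bonds and bears no hydrogen. On the right stands `C[O:1]/[CH:6]=[CH:2]/c1ccco1`, an enol ether, with the methoxy group and the furan ring drawn trans across the double bond. H2 passes from C2 to C6. H2-C6 is the new bond on the product side, and H2-C2 is gone. C2-C6 rises to a double bond. C2, a methylene carbon on the left, bears one hydrogen on the right, and that leaves one hydrogen on each of the two alkene carbons.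

Both levels are run on one set of geometries, from B3LYP-D3(BJ)/def2-SVP; by reaction energy is meant the difference between the reactant and the product, each at its lowest located minimum; electronic energies in the gas phase are used throughout. The reaction energy of this step is -56.8 kcal/mol at B3LYP-D3(BJ)/def2-SVP, -50.7 kcal/mol at ωB97M-V/def2-TZVP: a shift of +6.1 kcal/mol. For this class (117 counted steps), the shift has a median of +3.7 kcal/mol, eight of ten from +2.6 kcal/mol to +5.4 kcal/mol; this step, one of those counted, lies over that span. On a further step of the class, the reaction energy at ωB97M-V/def2-TZVP is estimated as the one at B3LYP-D3(BJ)/def2-SVP plus 3.7 kcal/mol, with a margin of 1.7 kcal/mol, as far as that span reaches from the median; such a margin covers the move from one level to the other and says nothing of the error left at the second. Applied to this step, the rule turns -56.8 kcal/mol into -53.1 kcal/mol (plus 3.7 kcal/mol), against -50.7 kcal/mol at ωB97M-V/def2-TZVP, 2.4 kcal/mol away, outside the margin.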